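Two bonds have to be made in `Clc1cccc([N:2]=[N+:8]=[N-:6])c1.O=C1NC(=O)[CH:9]=[CH:4]1>>O=C1NC(=O)[C@H:9]2[N:6]=[N:8][N:2](c3cccc(Cl)c3)[C@@H:4]12`: N2-C4 forms and N6-C9 forms, while C4-C9 drops to a single bond and N2-N8 drops to a single bond. No bond is drawn as breaking outright. N2 is the azide nitrogen that carries the chlorinated aryl ring, N6 is the terminal nitrogen, and N8 stands between them with the formal positive charge. C4 and C9 are the two alkene carbons of a five-membered ring that also holds two carbonyl groups and a nitrogen. Each of these carbons is bonded to one carbonyl carbon. The new ring in the product runs through N2, N8, N6, C9 and C4, and it shares C4-C9 with the ring already present.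

The step drawn here, read from left to right, is a 1,3-dipolar cycloaddition of an azide to an alkene.

The drawn structures settle which atoms join. They leave the height of the climb open. What is the barrier of this one saddle point? Which kind of energy, counted from which zero, at which level? And once those are chosen, how far does the number move when only the level changes?

A number needs a convention: unless something else is named, barriers are counted from the separated molecules and given in electronic energy, in the gas phase, at ωB97M-V/def2-TZVP//B3LYP-D3(BJ)/def2-SVP. On that convention the calculation assigns the step a 15.8 kcal/mol barrier at ωB97M-V/def2-TZVP//B3LYP-D3(BJ)/def2-SVP in the gas phase, in electronic energy, above the separated molecules.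

The geometries now stay as they are, and the energy alone is evaluated anew. Side by side, the barrier in electronic energy above the separated molecules in the gas phase, always with the saddle point and the minima on both sides as optimised at B3LYP-D3(BJ)/def2-SVP, comes to 9.2 kcal/mol at B3LYP-D3(BJ)/def2-SVP, 14.9 kcal/mol at M06-2X/6-311+G(d,p), 18.4 kcal/mol at M06-2X/def2-TZVP, 13.0 kcal/mol at ωB97X-D/def2-SVP and 15.8 kcal/mol at ωB97M-V/def2-TZVP. These five figures all describe one saddle point. The reference for each comparison is the level that produced the geometries. To begin the series, going from B3LYP-D3(BJ)/def2-SVP to M06-2X/6-311+G(d,p)//B3LYP-D3(BJ)/def2-SVP, in electronic energy in the gas phase, raises the barrier, counted from the separated molecules, by 5.7 kcal/mol. Next in the series, going from B3LYP-D3(BJ)/def2-SVP to M06-2X/def2-TZVP//B3LYP-D3(BJ)/def2-SVP, in electronic energy in the gas phase, raises the barrier, counted from the separated molecules, by 9.2 kcal/mol. To close the series, going from B3LYP-D3(BJ)/def2-SVP to ωB97X-D/def2-SVP//B3LYP-D3(BJ)/def2-SVP, in electronic energy in the gas phase, raises the barrier, counted from the separated molecules, by 3.8 kcal/mol.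

One question is left: where does the step lead? It ends at `O=C1NC(=O)[C@H]2[C@@H]1N=NN2c1cccc(Cl)c1`, with the new ring closed. The path has a reaction energy of -20.1 kcal/mol at B3LYP-D3(BJ)/def2-SVP in the gas phase, in electronic energy, between the minima at the two ends of the path. The step shows a reaction energy of -23.4 kcal/mol at ωB97M-V/def2-TZVP//B3LYP-D3(BJ)/def2-SVP in the gas phase, in electronic energy, between the minima at the two ends of the path.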